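The question is which bonds change in this step and what barrier it has. In the reaction as drawn, `c1ccc([C@H:3]2[CH:4]=[C:2](c3ccco3)[CH2:5][N:6]=[N:1]2)cc1>>c1ccc(/[CH:3]=[CH:4]\[C:2](c2ccco2)=[CH2:5])cc1.[N:6]#[N:1]`, a phenyl group sits on C3 and a furan ring on C2. The step drawn here, read from left to right, is a retro-Diels-Alder loss of dinitrogen from a 3,6-dihydropyridazine to a diene.

The reactant is a six-membered ring of four carbons and two nitrogens, with the atoms in the sequence N1, C3, C4, C2, C5, N6 and a closing bond from N6 to N1. C3 also carries one hydrogen and is drawn as a stereocentre. C4 carries one hydrogen, C2 carries none, and C5 is a methylene carbon bonded to N6. The furan ring is attached to C2 through the carbon next to the furan oxygen. The ring of the reactant holds two double bonds, C2-C4 and N1-N6.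

Two bonds break, C5-N6 and C3-N1, and the two nitrogens leave as dinitrogen. N1-N6, double in the ring, is triple in that product. C5-C2 rises to a double bond, with C5 as the methylene end of the diene. C4-C3 rises to a double bond, drawn cis, with the phenyl group and C2 on the same side. C2-C4 drops to a single bond, and it links the two double bonds of the diene. The stereocentre at C3 is gone in the diene.

Nothing was optimised in a solvent model: the gas-phase geometries are kept, and the energy in such a model is computed on them as they are; one level serves throughout, B3LYP-D3(BJ)/def2-SVP, and the energies are electronic; barriers are heights above the reactant at its lowest located minimum. In a conductor-like polarizable continuum model of acetonitrile this step's barrier is 12.8 kcal/mol; in the SMD (solvation model based on density) continuum model of acetonitrile it is 13.6 kcal/mol; the shift with the change of model is +0.8 kcal/mol. Among the steps counted for the class, 345 in all, this change of model moves the barrier by +0.7 kcal/mol in the median; +0.5 kcal/mol to +0.9 kcal/mol covers eight of ten steps; this step is one of the counted; it lies within that span. If a further step of this class is in question, the barrier in the conductor-like model of acetonitrile plus 0.7 kcal/mol serves as the estimate of the one in the SMD model of acetonitrile, in most cases within 0.2 kcal/mol (so far does the span reach from its median); the margin speaks of the shift alone and leaves open whether either model is right. Carried out on this step, the rule gives 12.8 kcal/mol plus 0.7 kcal/mol, that is 13.5 kcal/mol, beside 13.6 kcal/mol computed in the SMD model of acetonitrile, so that 0.1 kcal/mol lies between the two, inside the margin; without the 0.7 kcal/mol of the rule the gap is 0.8 kcal/mol.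

How often such an estimate holds was counted on some computed cases of the class; for further cases it may hold less often.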